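Let us begin with the bonds to be made and broken, reading them off the labels of the step on the board: `[CH2:1]=[CH:4]COc1[nH]nc([c:9]1)CSC[C@H]1O[C@@H](n2cnc3c2ncnc3N)[C@H](O)[C@@H]1O>>c12c(ncnc1n(cn2)[C@@H]1O[C@H](CSCc2n[nH]c3[c:9]2[C@H:4](CO3)[CH2:1])[C@H]([C@H]1O)O)N`. C4-C9 forms, and no bond breaks as drawn. C1-C4, the double bond of the allyl group, turns into a single bond.

Now the neighbours of the reacting atoms. In the reactant, C9 is the ring carbon that carries the unpaired electron and bears no hydrogen. It stands between the ring carbon that holds the allyl oxygen and the ring carbon that holds the methylene linked to sulfur. C4 is the inner carbon of the double bond, joined to the methylene next to oxygen, and C1 is the terminal methylene. In the product, C1 carries the unpaired electron, and the new ring holds C9, the oxygen-bearing ring carbon, the oxygen, the methylene and C4. The drawing shows an attack of an aryl radical on an allyl group that closes a five-membered ring.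

What do we want to know? How far apart are the two joining carbons at the saddle point? What length does the double bond have there, beside its length on either side? How high is the barrier, and where does the step stand once the ring is closed?

For the forming bond, the computation returns C4-C9 measuring 2.26 Å at the saddle point and a C4-C9 distance of 1.51 Å at the product end of the path. For the allyl bond, we read a C1-C4 distance of 1.33 Å in the path's first minimum, a C1-C4 distance of 1.35 Å at the saddle and a C1-C4 distance of 1.48 Å at the path's product end.

Now the energy: barriers start from the reactant-side minimum, in gas-phase electronic energy. Both energies and geometries were computed with OrbMol v2, a neural network potential. For this step we have a barrier that comes to 2.2 kcal/mol. With the ring closed, we arrive at a -31.3 kcal/mol reaction energy from start to end of the path. The barrier is that of one initial conformer. The potential approximates ωB97M-V in def2-TZVPD.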